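`[CoH:4]<-1(<-[CH2:5]=[CH:1]1CCC[C@@]1(C(=O)OCC)N2O[C@]2(c2ccccc2)CC1)(<-[C-:3]#[O+])(<-[C-]#[O+])<-[C-]#[O+]`

The organic partner is a terminal alkene, C5-C1, held side-on by Co4 at the end of a methylene chain. That chain leads to a pyrrolidine fused to an oxaziridine. The ethyl ester sits with the chain on one ring carbon, and the phenyl group sits on the ring carbon shared with the oxaziridine.

`[CoH:4]<-1(<-[CH2:5]=[CH:1]1CCC[C@@]1(C(=O)OCC)N2O[C@]2(c2ccccc2)CC1)(<-[C-:3]#[O+])(<-[C-]#[O+])<-[C-]#[O+]>>[Co:4](<-[C-]#[O+])(<-[C-]#[O+])(<-[C-:3]#[O+])[CH2:5][CH2:1]CCC[C@@]1(C(OCC)=O)N2[C@@](c3ccccc3)(CC1)O2`

In kind, the step is an insertion of an alkene into a cobalt-hydrogen bond that gives the linear alkyl. The ligands of Co4 at the start include three carbon monoxide ligands, and H4 is bonded to the metal as well. Behind energies and coordinates stands the neural network potential OrbMol v2; OrbMol v2 aims to copy ωB97M-V/def2-TZVPD, and a small network taught at that level on similar steps corrected both geometries and energies. The alkene starts lined up with the bond from Co4 to H4. On Co4, C3 starts opposite H4, and at the end it stands beside H4. Co4 keeps its carbon monoxide ligands in the end structure and stays bonded to C5, while the pyrrolidine, the oxaziridine and the phenyl group keep their bonds through the step.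

The forecaster was given the structures, the type of step, the method and a remark on the start, and no number. The forecaster read the metal as an electron-rich centre with a weak, hydridic bond to H4, and it judged the four-centre passage easy, as the alkene needed little reorganisation. It reasoned that H4 went to C1 while the unhindered methylene C5 stayed on Co4, which kept the chain away from the carbonyl ligands at a little cost from the hindrance at C1. It expected the ester and phenyl portion, far from the metal, to act only through weak contacts. It judged that C3 kept H4 labile and that the bond from Co4 to C3 tightened as H4 left. It reasoned that the vacant site of the product was relieved by a contact from the new carbon-hydrogen bond, a hold that retained much of the lost bonding. It expected a mild release of energy, as a carbon-hydrogen bond and a metal-carbon sigma bond replaced the alkene pi bond and its hold on the metal. It placed the saddle early to central, with H4 still near the metal.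

Counting starts at the first minimum, in gas-phase electronic energy. The insertion crosses an activation barrier of 1.7 kcal/mol. The path started from a single starting conformer. On the barrier the forecaster offered 6.0 kcal/mol, which is 4.3 kcal/mol too high. The end lies 4.9 kcal/mol below the start. The guess for end minus start, -7.0 kcal/mol, came out 2.1 kcal/mol too low.

The geometry of the passage comes next. C1-H4 forms while Co4-H4 and Co4-C1 turn into an agostic contact. C1-H4 is 1.66 Å in the transition state and 1.17 Å in the product form. The guess for C1-H4 at the transition state, 1.60 Å, came out 0.06 Å too short. At the saddle point Co4-H4 stands at 1.50 Å; it is 1.48 Å in the reactant form and 1.73 Å in the product form. The guess for Co4-H4 at the transition state, 1.55 Å, turned out 0.05 Å too long. Co4-C1 passes from 2.24 Å in the reactant form to 2.15 Å at the transition state and to 2.22 Å in the product form. C1-C5 passes from 1.36 Å in the reactant form to 1.40 Å at the saddle and to 1.50 Å in the product form. Co4-C5 is 2.08 Å at the transition state and 1.96 Å in the product form. The angle C5-Co4-H4 measures 89° in the transition state, and the angle Co4-H4-C1 measures 86° in the transition structure. It is not drawn, but at the end H4 and C1 are still held by Co4, an agostic contact.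

In one direction, forward or back, the barrier lies near the error of the method. Zero-point energy is missing from the electronic energies, and a hydrogen moves in this step. The complex was taken as a singlet at all three points. Forms with the ligands rearranged were not computed. No other reactive group of the molecule was examined. The remaining steps of the cycle were not computed. The drawing fixed which carbon ends on cobalt, and the calculation did not choose it.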